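Before any number, what do the structures themselves say? The reaction as drawn is `CC(C)C[CH2:2][CH2:5][Se@@:3](C)=[O:4]>>CC(C)C[CH:2]=[CH2:5].C[Se:3][OH:4]`. The selenium atom Se3 carries a methyl group and the oxygen O4, and it is bonded to the methylene carbon C5. Next to C5 stands C2, which carries the hydrogen H2, a second hydrogen and a branched isobutyl chain.

What has to change on the way to the products? H2-C2 breaks and H2-O4 forms, so the hydrogen passes from carbon to oxygen. C5-Se3 breaks, C2-C5 rises to a double bond, and Se3-O4 drops to a single bond. The small product holds Se3, its methyl group, O4 and H2.

The step drawn here, read from left to right, is a selenoxide syn elimination.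

A careful reader asks at once where any energy for this step comes from. The saddle point and the minima on both sides were optimised at B3LYP-D3(BJ)/def2-SVP, and each other level named below is a single point on those geometries. Two questions stay open. How high is the barrier at each level? And what energy separates the two sides of the reaction at each level?

For what comes next, the level is B3LYP-D3(BJ)/def2-SVP in the gas phase and the energies are given in electronic energy, unless something else is named; a barrier is counted from the reactant at its lowest located minimum.

Before the barriers themselves, what has to be known is what each change of level does. Take a change of basis set alone: in electronic energy in the gas phase, the change from B3LYP-D3(BJ)/def2-SVP to B3LYP-D3(BJ)/def2-TZVP//B3LYP-D3(BJ)/def2-SVP raises the barrier, counted from the reactant at its lowest located minimum, by 2.8 kcal/mol. Next comes a level with another functional and another basis set: in electronic energy in the gas phase, the change from B3LYP-D3(BJ)/def2-SVP to M06-2X/6-31G(d)//B3LYP-D3(BJ)/def2-SVP raises the barrier, counted from the reactant at its lowest located minimum, by 5.4 kcal/mol. Then comes the remaining level, again with its own functional and basis set: in electronic energy in the gas phase, the change from B3LYP-D3(BJ)/def2-SVP to ωB97M-V/def2-TZVP//B3LYP-D3(BJ)/def2-SVP raises the barrier, counted from the reactant at its lowest located minimum, by 7.7 kcal/mol.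

A shift is only a difference, so what are the barriers themselves, taken in the same order? The barrier in electronic energy above the reactant at its lowest located minimum in the gas phase, always with the saddle point and the minima on both sides as optimised at B3LYP-D3(BJ)/def2-SVP, comes to 18.7 kcal/mol at B3LYP-D3(BJ)/def2-SVP, 21.5 kcal/mol at B3LYP-D3(BJ)/def2-TZVP, 24.1 kcal/mol at M06-2X/6-31G(d) and 26.4 kcal/mol at ωB97M-V/def2-TZVP.

That leaves the two sides of the reaction, taken as separate molecules, and the same four levels in the same order. The calculation assigns the step a reaction energy of 1.6 kcal/mol in electronic energy between the separate, relaxed molecules of the two sides at B3LYP-D3(BJ)/def2-SVP in the gas phase. With the basis set changed, the step has a reaction energy of 1.5 kcal/mol in electronic energy between the separate, relaxed molecules of the two sides at B3LYP-D3(BJ)/def2-TZVP//B3LYP-D3(BJ)/def2-SVP in the gas phase. The remaining two single points give a reaction energy of 1.2 kcal/mol in electronic energy between the separate, relaxed molecules of the two sides at M06-2X/6-31G(d)//B3LYP-D3(BJ)/def2-SVP in the gas phase and a reaction energy of 1.1 kcal/mol in electronic energy between the separate, relaxed molecules of the two sides at ωB97M-V/def2-TZVP//B3LYP-D3(BJ)/def2-SVP in the gas phase.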